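`[CH:4]#[N+:5][S-:6].C[C:7](C)=[CH:1]CC#N>>C[C:7]1(C)[CH:4]=[N:5][S:6][C@@H:1]1CC#N`

`[CH:4]#[N+:5][S-:6].C[C:7](C)=[CH:1]c1ccco1>>C[C:7]1(C)[CH:4]=[N:5][S:6][C@H:1]1c1ccco1`

Read from left to right, both reactions drawn here are of one class: each is a 1,3-dipolar cycloaddition of a nitrile sulfide to an alkene.

The cyanomethyl member and the 2-furyl member share one reactant, the nitrile sulfide `[CH:4]#[N+:5][S-:6]`, a chain of C4, N5 and S6. C4 carries one hydrogen and is triple-bonded to N5, which bears a formal positive charge, while S6 bears a formal negative charge. The alkene in each member also has the same C7, which carries two methyl groups and is double-bonded to C1. In both reactions, C4-C7 forms and S6-C1 forms in the same step, and no bond breaks. C7-C1 drops to a single bond, and C4-N5 drops to a double bond. One group differs, and it stands directly on C1, an atom that gains a bond to S6. The cyanomethyl member carries there a methylene joined to a cyano group; the 2-furyl member carries a furan ring, bound through the carbon next to its oxygen. Each product is a five-membered ring of three carbons, one nitrogen and one sulfur, with no formal charges. In each product, C1 is a stereocentre and C7 retains both methyl groups. The cyano group and the furan ring stand unchanged in the products.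

The zero of both barriers is the separated molecules; the geometries come from B3LYP-D3(BJ)/def2-SVP for both kinds of energy, the harmonic frequencies from the same level; gaps of 1.0 kcal/mol or less are left uncalled; all barriers here come from one level, B3LYP-D3(BJ)/def2-SVP, in the gas phase; the free energies are for 298.15 K, each molecule taken as an ideal gas at 1 atm; the free energy, unlike the electronic energy, counts that two separate molecules give up free motion to reach one saddle point.

In electronic energy the barrier is 5.8 kcal/mol for the cyanomethyl member and 5.9 kcal/mol for the 2-furyl member; at 0.1 kcal/mol apart the two are too close to call.

For the cyanomethyl member the barrier in free energy is 19.0 kcal/mol, for the 2-furyl member it is 17.9 kcal/mol; between the two lies a gap of 1.1 kcal/mol, the 2-furyl member being the lower.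

With the change of the kind of energy the cyanomethyl member's barrier moves by +13.2 kcal/mol and the 2-furyl member's by +12.0 kcal/mol: the gap (the 2-furyl member's barrier less the cyanomethyl member's) goes from +0.1 kcal/mol to -1.1 kcal/mol and so moves by 1.2 kcal/mol.

Taking the counted pairs of the class together, 522 pairs of 364 reactions, barriers move by 13.0 kcal/mol in the median, gaps by 0.5 kcal/mol, each taken without its sign; in eight of ten pairs the gap moves by 1.0 kcal/mol at most; the order that is called in electronic energy, in 284 pairs, stands in free energy in 229, is turned round in 1 and is too close to call in 54; this pair is among those counted.

Turning to a further pair of the class, what the gap is in electronic energy serves as the estimate in free energy, and eight of ten stay within 1.0 kcal/mol of that; against a gap's 0.5 kcal/mol, a barrier's own median move is 13.0 kcal/mol: twice as much or more; how true the harmonic treatment is lies outside these numbers.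

This pair's gap moves by 1.2 kcal/mol, beyond the allowance of 1.0 kcal/mol; in electronic energy the two are too close to call; in free energy the 2-furyl member has the lower barrier.

How often such an estimate holds was counted on some computed cases of the class; for further cases it may hold less often.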